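A: The forecaster thought first of the allyl group in this reaction: `[CH:3](=[CH2:2])C[C@]1(C(=O)S[C@H](C)C1=O)C.[O-:9][N+:5]#[C:7]C1CCCCC1>>[O:9]1[C@@H:3](C[C@@]2(C([C@H](SC2=O)C)=O)C)[CH2:2][C:7](=[N:5]1)C1CCCCC1`. It reasoned that the methylene beside the alkene would keep the two carbonyl groups of the ring from activating it much. The forecaster was shown the structures, the changing bonds, the method and the questions, and no number.

B: What kind of step is this?

A: The reaction is a cycloaddition of a nitrile oxide to a terminal alkene.

B: Which atoms should I keep in view?

A: C2 is the terminal carbon of the alkene, and C3 carries the methylene that joins it to the ring of the substrate. C7 is the carbon of the nitrile oxide that bears the cyclohexyl group, and O9 is its oxygen. In the drawing C2-C7 and C3-O9 form, C2-C3 becomes single, and C7-N5 goes from triple to double. The product `C1([C@H](SC(=O)[C@]1(C)C[C@H]1CC(=NO1)C1CCCCC1)C)=O` has a new five-membered ring that carries the cyclohexyl group.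

B: What did the forecaster make of those two new bonds?

A: The forecaster reasoned that C2-C7 should be the shorter bond at the saddle point, because carbon-carbon bonding would be the main source of stabilization. It thought that the substituent on C3 would hinder that end a little. It guessed a length for each bond and expected C3-O9 to be noticeably longer.

B: And the barrier?

A: The forecaster judged nitrile oxides to be reactive dipoles. It expected the two partners in contact to be bound in the gas phase by attraction between the dipole and the carbonyl groups. It reasoned that part of that attraction would be lost at the saddle point and that the nitrile oxide would have to bend. It concluded that these costs would add to the barrier.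

B: Then to the calculation. How high is the climb?

A: Gas-phase electronic energy is meant, measured from the complex of the two partners. OrbMol v2 (a neural network potential) supplied both energies and geometries. The potential was fitted to ωB97M-V/def2-TZVPD. Energies and geometries both include a correction from a small network taught on similar steps at the potential's target DFT level. The computation yields a barrier that comes to 16.4 kcal/mol. The blind forecast of 15.0 kcal/mol for the barrier lay 1.4 kcal/mol too low. The barrier starts from a single conformer and arrangement of the partners, and a lower one may exist.

B: And the step as a whole?

A: It comes with a reaction energy of -43.7 kcal/mol from one end of the path to the other. Now the bonds. The charges and the Wiberg bond orders stem from GFN2-xTB. The transition state carries C2-C7 with a bond order of 0.27 at the transition state and C3-O9 with a bond order of 0.20.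

B: What about the alkene and the nitrile oxide themselves?

A: The same picture holds C2-C3 with a bond order of 1.68, C7-N5 with a bond order of 2.11 and N5-O9 with a bond order of 1.35.

B: Give me the distances, product side to begin with.

A: In the product there is C2-C7 at 1.51 Å at the product end and C3-O9 at 1.44 Å in the path's last minimum.

B: And at the transition state?

A: The carbon-carbon contact there is C2-C7 at 2.16 Å at the saddle point. The forecast of 2.24 Å for C2-C7 proved 0.08 Å too long.

B: The carbon-oxygen contact?

A: For this one the saddle point has C3-O9 of length 2.26 Å in the transition state. The forecast of 2.42 Å for C3-O9 ended up 0.16 Å too long.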